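The groups at the reacting atoms can be read straight off the drawing: `COc1ccc([C:5](=O)[O:3]/[CH:4]=[CH:2]\[CH:8]=[N:6]\C)cc1>>COc1ccc([C:5](=O)[N:6](C)/[CH:8]=[CH:2]\[CH:4]=[O:3])cc1`. As drawn, from left to right, this step is a 1,5-shift of an acyl group from oxygen to nitrogen. On the left stands an ester. Its carbonyl carbon, C5, carries a benzene ring with a methoxy group on the ring position opposite C5, and its single-bonded oxygen, O3, carries C4. C4 bears one hydrogen and is double-bonded to C2, which also bears one hydrogen, with O3 and C8 drawn cis across that double bond. C8 is single-bonded to C2, bears one hydrogen of its own and is double-bonded to N6. N6 carries a methyl group, and this end of the chain is an imine. On the right stands an amide with an aldehyde at the other end of the chain. N6 is bonded there to three carbons: C5, C8 and its methyl carbon. O3 is left with C4 alone as its partner, as the aldehyde oxygen, and C2 and C8 are the two carbons of a double bond, with N6 and C4 drawn cis across it. The new bond is N6-C5, and O3-C5 breaks. The bonds along the chain change as well. N6-C8 drops to a single bond. C8-C2 rises to a double bond. C2-C4 drops to a single bond. C4-O3 rises to a double bond. Only the level of the energy changes: the geometries are those of B3LYP-D3(BJ)/def2-SVP; each reaction energy is taken between the reactant and the product, each at its lowest located minimum; the comparison is of electronic energies in the gas phase. At B3LYP-D3(BJ)/def2-SVP this step's reaction energy is -6.9 kcal/mol; at ωB97M-V/def2-TZVP it is -4.9 kcal/mol, a shift of +2.0 kcal/mol. For this class (156 counted steps), the same change of level shifts the reaction energy by +2.6 kcal/mol in the median, by +0.7 kcal/mol to +3.4 kcal/mol in eight of ten; among those counted, this step lies inside that span. On a further step of the class, the reaction energy at ωB97M-V/def2-TZVP is estimated as the one at B3LYP-D3(BJ)/def2-SVP plus 2.6 kcal/mol; the margin is 1.9 kcal/mol, that span's farthest reach from its median; what the margin covers is the shift's spread among the counted steps, not the error of either level. Applied to this step, the rule turns -6.9 kcal/mol into -4.3 kcal/mol (plus 2.6 kcal/mol); the value computed at ωB97M-V/def2-TZVP is -4.9 kcal/mol; 0.6 kcal/mol apart, inside the margin.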